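What has to happen to the bonds in `C/[C:4](=[CH:7]\N)[CH:9](N)[CH:6]=O>>C/[C:4]([CH:7](N)[CH:6]=O)=[CH:9]/N`?

The bond C6-C7 has to form, and the bond C9-C6 has to break. By its class are meant the steps of two public data sets, computed anew, that share its pattern of bonds formed, broken and changed in order between the same elements.

Start with the reactant, an open chain with no ring. C4 carries a methyl group and is joined to C7 by a carbon-carbon double bond. C7 bears one hydrogen and one amino group, and as drawn this amino group stands cis to the methyl group across the double bond. The third substituent on C4 is C9, attached by a single bond. C9 has four single bonds: to C4, to one hydrogen, to a second amino group and to C6. C6 is the carbon of a formyl group, with its own hydrogen and a double bond to oxygen.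

The formyl group is what changes its place. C6 keeps its hydrogen and its oxygen and exchanges one carbon partner, C9, for another, C7. Both amino groups stay on their carbons, and the methyl group stays on C4. C4-C7 drops to a single bond, and C9-C4 rises to a double bond in the same step. At the saddle point, the reacting atoms C6, C7, C4 and C9 form a ring of four atoms.

The product is again an open chain and an isomer of the reactant. C7 now bears the formyl group beside its hydrogen and amino group, and C9, with its hydrogen and amino group, has the double bond to C4, its amino group trans to the methyl group as drawn.

Electronic energies in the gas phase, barriers from the minimum at the reactant end of the path; both levels on geometries from B3LYP-D3(BJ)/def2-SVP. This step's barrier is 58.7 kcal/mol at M06-2X/def2-TZVP and 60.4 kcal/mol at ωB97M-V/def2-TZVP: it moves by +1.7 kcal/mol. The class's own record, 808 steps computed alike: a median move of +0.4 kcal/mol, eight of ten from -1.1 kcal/mol to +2.2 kcal/mol: this step lies inside that span. The class's median move, +0.4 kcal/mol, is small: what counts on a next step of this class computed alike is the allowance: the barrier at M06-2X/def2-TZVP with the median added came within 1.8 kcal/mol of the barrier at ωB97M-V/def2-TZVP in eight of ten or more of these steps. This step's own sum, 59.1 kcal/mol, misses its barrier at ωB97M-V/def2-TZVP by 1.3 kcal/mol: within the allowance; taken as it is, the barrier at M06-2X/def2-TZVP misses that at ωB97M-V/def2-TZVP by 1.7 kcal/mol; this step is itself among the 808 steps counted.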